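I begin with what is drawn. One partner is `O=[C:6]=[CH:5]F`. C6 carries the terminal oxygen and a double bond to C5. C5 carries one fluorine and one hydrogen. The other partner is `Fc1cc(F)cc([CH:2]=[O:9])c1`. C2 is the aldehyde carbon, doubly bonded to O9. C2 also carries a phenyl ring with a fluorine on each meta position.

I write the change out in full: `O=[C:6]=[CH:5]F.Fc1cc(F)cc([CH:2]=[O:9])c1>>O=[C:6]1[C@@H:5](F)[C@H:2](c2cc(F)cc(F)c2)[O:9]1`. C5-C2 is a new bond. C6-O9 is a new bond. C5-C6 drops to a single bond. C2-O9 drops to a single bond. That settles the connectivity. The product is a lactone, and its ring has four atoms.

Now the fork. Both paths make these same bonds. They go by the names of their products. One is the trans lactone, `O=[C:6]1[O:9][C@@H:2](c2cc(F)cc(F)c2)[C@@H:5]1F`. The other is the cis lactone, `O=[C:6]1[O:9][C@@H:2](c2cc(F)cc(F)c2)[C@H:5]1F`. As drawn, the two differ at C5 alone.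

What should tell them apart? The forecaster pictured the aryl group lying over either the fluorine side or the hydrogen side of C5. The forecaster reasoned that fluorine was small. It judged that the choice would be electronic. The forecaster expected that an aryl ring over the carbon-fluorine bond would find a stabilising contact. It reasoned that closing the ring from there would put the aryl group and the fluorine on one face and give the cis lactone. The forecaster judged that this one contact would carry the whole difference. The forecaster expected that the cis lactone path would have the lower barrier. It guessed a gap from that contact alone.

Unless something else is named, an energy here is an electronic energy at ωB97M-V/def2-TZVP on geometries from B3LYP-D3(BJ)/def2-SVP in the gas phase, and a barrier is counted from the separated molecules. As for the ordering of the two paths, the blind forecast that the cis lactone path would have the lower barrier does not hold: the barrier in electronic energy above the separated molecules at ωB97M-V/def2-TZVP//B3LYP-D3(BJ)/def2-SVP in the gas phase on the trans lactone path, 11.3 kcal/mol, is lower than that on the cis lactone path, 13.3 kcal/mol. The blind forecast of 1.5 kcal/mol for the gap by which the cis lactone path would lie below the other, both barriers taken in electronic energy above the separated molecules at ωB97M-V/def2-TZVP//B3LYP-D3(BJ)/def2-SVP in the gas phase, came out 3.5 kcal/mol too large.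

I move on to the saddle points and take them one at a time. Bond orders are Wiberg bond orders in the IAO basis and charges are IAO charges, at B3LYP-D3(BJ)/def2-SVP. The trans lactone path comes to C5-C2 at 2.57 Å and C6-O9 at 1.76 Å at the transition state of the trans lactone path. The cis lactone path comes to C5-C2 at 2.45 Å and C6-O9 at 1.80 Å at the transition state of the cis lactone path. How far along are these structures? The transition state is early in both paths.

Now I fix the gap between the two paths. The barrier in electronic energy above the separated molecules at ωB97M-V/def2-TZVP//B3LYP-D3(BJ)/def2-SVP in the gas phase of the cis lactone path lies 2.0 kcal/mol above that of the trans lactone path. I state the outcome plainly: the trans lactone path is favoured over the cis lactone path, of the paths computed.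

I look at the two products next. The reaction energy in electronic energy between the separate, relaxed molecules of the two sides at ωB97M-V/def2-TZVP//B3LYP-D3(BJ)/def2-SVP in the gas phase on the trans lactone path, -42.1 kcal/mol, and that on the cis lactone path, -41.6 kcal/mol, are about the same.

Back to the saddle points, this time for their charges. The two paths are about the same in the charge on C6 and the charge on C2, all at the transition state. I turn to the atoms where the two paths differ. C5 comes first. The charge on C5 at the transition state of the cis lactone path, -0.01 e, is more positive than that at the transition state of the trans lactone path, -0.04 e. O9 comes next. The charge on O9 at the transition state of the trans lactone path, -0.34 e, is more positive than that at the transition state of the cis lactone path, -0.39 e.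

One more pair of barriers remains, from the geometry calculations themselves. The barrier in electronic energy above the separated molecules at B3LYP-D3(BJ)/def2-SVP in the gas phase on the cis lactone path, 8.1 kcal/mol, is higher than that on the trans lactone path, 5.9 kcal/mol.

And the C5-C2 distance at the transition state, beside the barrier?

In this pair the lower barrier in electronic energy above the separated molecules at ωB97M-V/def2-TZVP//B3LYP-D3(BJ)/def2-SVP in the gas phase goes with the longer C5-C2 distance at the transition state.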